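In `CO[C:8]#[CH:6].C[S:4][OH:5]>>CO[C:8](=[CH2:6])[S@@:4](C)=[O:5]` the bonds to be made are C8-S4 and C6-H5, and the bond to be broken is O5-H5. The starting structures are `CO[C:8]#[CH:6]` and `C[S:4][OH:5]`. C8 carries the methoxy group, C6 carries one hydrogen, and a triple bond joins the two. S4 carries a methyl group and O5, and O5 carries H5. The reaction as drawn puts S4 on the carbon with the methoxy group and sends H5 to the terminal carbon, which becomes a methylene end in `C=C(OC)[S@@](C)=O`. This path goes by the name sulfur at more substituted carbon. The same two molecules can also meet the other way round, in `CO[C:8]#[CH:6].C[S:4][OH:5]>>CO/[CH:8]=[CH:6]/[S@:4](C)=[O:5]`: here C6-S4 and C8-H5 form, and O5-H5 breaks as well. This path goes by the name sulfur at less substituted carbon, and its product is `CO/[CH:8]=[CH:6]/[S@:4](C)=[O:5]`, with the methoxy group and the former H5 on C8 and with S4 on C6.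

The changes are alike in kind on both paths: one bond from carbon to sulfur forms, one bond from carbon to hydrogen forms, and one bond from oxygen to hydrogen breaks. O5 stays on S4 throughout, with S4-O5 going from single to double as drawn, and C6-C8 is drawn triple in the reactant and double in the product. C6 takes H5 on one path and S4 on the other, and C8 does the reverse. Which carbon does S4 reach over the smaller barrier? How far have the three bonds come at each transition state? And what sets the two transition states apart?

For the progress of bonds and the charges on atoms, bond orders are Wiberg bond orders in the IAO basis and charges are IAO charges, at B3LYP-D3(BJ)/def2-SVP. The transition state is early in both paths. For overall progress, the two paths are about the same in the mean share of their change in bond order that the three forming and breaking bonds have made and the charge on H5, all at the transition state. Each path moves H5 from O5 to a carbon. How do the bond being lost and the bond being made stand against each other? O5-H5 and C6-H5 are about equally far along at the transition state of the sulfur at more substituted carbon path. On the other path, at the transition state of the sulfur at less substituted carbon path, C8-H5 and O5-H5 are about equally far along.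

How high do the two transition states stand? For the energies, the level here is ωB97M-V/def2-TZVP//B3LYP-D3(BJ)/def2-SVP in the gas phase and the kind of energy electronic energy, save where another is named; a barrier is measured from the separated molecules. The calculation finds that from the sulfur at less substituted carbon path to the sulfur at more substituted carbon path the barrier in electronic energy above the separated molecules at ωB97M-V/def2-TZVP//B3LYP-D3(BJ)/def2-SVP in the gas phase goes down by 6.7 kcal/mol, from 15.1 kcal/mol to 8.4 kcal/mol. Of the two, the sulfur at more substituted carbon path is favoured over the sulfur at less substituted carbon path, of the paths computed. Turning to the products, the reaction energy in electronic energy between the separate, relaxed molecules of the two sides at ωB97M-V/def2-TZVP//B3LYP-D3(BJ)/def2-SVP in the gas phase on the sulfur at less substituted carbon path, -41.6 kcal/mol, and that on the sulfur at more substituted carbon path, -41.1 kcal/mol, are about the same. For comparison, the barrier in electronic energy above the separated molecules at B3LYP-D3(BJ)/def2-SVP in the gas phase on the sulfur at less substituted carbon path, 9.1 kcal/mol, is higher than that on the sulfur at more substituted carbon path, 2.8 kcal/mol.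

What then differs between the two transition states? On how evenly the bonds change, the synchronicity at the transition state of the sulfur at less substituted carbon path, 0.87, is smaller than that at the transition state of the sulfur at more substituted carbon path, 0.94. The charges come next, atom by atom, with the two carbons in the order C6, then C8. The two carbons of the former triple bond carry -0.42 e on C6 at the transition state of the sulfur at more substituted carbon path and 0.15 e on C8. On the other path the same two carbons carry -0.31 e on C6 at the transition state of the sulfur at less substituted carbon path and 0.01 e on C8. O5 is the atom that gives up H5 on each path. At this oxygen, the charge on O5 at the transition state of the sulfur at less substituted carbon path, -0.65 e, is more positive than that at the transition state of the sulfur at more substituted carbon path, -0.68 e. S4 is the atom that gains a bond to carbon on each path. At this sulfur, the charge on S4 at the transition state of the sulfur at more substituted carbon path, 0.57 e, is more negative than that at the transition state of the sulfur at less substituted carbon path, 0.61 e. Does the charge on S4 at the transition state go along with the barrier in this pair?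

In this pair the lower barrier in electronic energy above the separated molecules at ωB97M-V/def2-TZVP//B3LYP-D3(BJ)/def2-SVP in the gas phase goes with the less positive charge on S4 at the transition state.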